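`O[CH:9]=[O:6].[H]/N=[C:2](/C)[O:5]C`

Study notes on formic acid meeting the methoxy compound. First, what sits where. C2 carries a methyl group, a doubly bonded nitrogen with its hydrogen, and the oxygen O5, which has a methyl group of its own. C9 is the formyl carbon of formic acid: it has its hydrogen, a hydroxyl group and the carbonyl oxygen O6. The reaction as drawn, with labels:

`O[CH:9]=[O:6].[H]/N=[C:2](/C)[O:5]C>>[H]/N=[C:2](/C)[O:6][CH:9](O)[O:5]C`

Reading across the arrow, O5 moves from C2 to C9 and O6 takes its place on C2. So O5-C9 forms, C2-O6 forms and C2-O5 breaks, while C9-O6 drops to a single bond. On the right, C9 has four single-bonded neighbours: its hydrogen, the hydroxyl group, O5 with its methyl group, and O6, which links it to C2. C2 keeps its methyl group and its nitrogen. No hydrogen changes place. The reacting atoms form a ring of four atoms at the transition state, so C2, O5, C9 and O6 are the atoms to watch.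

The forecaster reasoned that a four-center transfer of an alkoxy group across a carbonyl is geometrically awkward and orbitally poor. The barrier should therefore be high. The forecaster reasoned that the step would be uphill, because a carbonyl pi bond would be traded for two ordinary carbon-oxygen single bonds. An uphill step should place the transition state late, with C2-O6 and O5-C9 largely formed and C2-O5 mostly broken. The forecaster judged O5 the most nucleophilic partner and C9 the most electrophilic site. O5-C9 should then form before C2-O5 breaks, and C2-O5 should weaken only once O5 has become tricoordinate. The weakly nucleophilic O6 should bond to C2 last. The forecaster concluded that such a sequence would make the path run in two stages through the single transition state.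

Now the calculation. Conventions for everything below: barriers are counted from the complex of the two partners; unless something else is named they are given in electronic energy, in the gas phase, at B3LYP-D3(BJ)/def2-SVP. For the bonds, the bond orders are of Wiberg's kind, in the IAO basis.

Walking the path from the reactant end, the thing to find is the top of the climb. Where does the transition state lie? The transition state comes at 48% of the stretch of the path in which the bonds change. Look at the three ring contacts there: at 48% of the stretch of the path in which the bonds change the electronic energy at B3LYP-D3(BJ)/def2-SVP in the gas phase is 62.4 kcal/mol above the complex of the two partners, with O5-C9 at 1.68 Å (bond order 0.54), C2-O6 at 1.92 Å (0.33), C2-O5 at 1.79 Å (0.45).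

That top sets the height of the step. The climb comes out as a 62.4 kcal/mol barrier in electronic energy above the complex of the two partners at B3LYP-D3(BJ)/def2-SVP in the gas phase. Beside it stands a 62.0 kcal/mol barrier in electronic energy above the complex of the two partners at ωB97M-V/def2-TZVP//B3LYP-D3(BJ)/def2-SVP in the gas phase. The blind forecast of 42.0 kcal/mol for the barrier in electronic energy above the complex of the two partners at B3LYP-D3(BJ)/def2-SVP in the gas phase was 20.4 kcal/mol too low. On placement along the path, the blind forecast that the transition state would be late does not hold: judged by how far the bond changes have come, the transition state is central.

Do the bonds change together or one after the other? Take the midpoint of each bond change in turn: O5-C9 is half changed at 44% of the stretch of the path in which the bonds change, C2-O5 is half changed at 45% of that stretch, and C2-O6 is half changed at 60% of that stretch. At the transition state, O5-C9 and C2-O5 are about equally far along, and C2-O5 is further along than C2-O6 at the transition state. The blind forecast that O5-C9 would change before C2-O5 along the path stays open: the calculation does not settle it.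

And the overall shape of the profile? The forecast that the path would run in two stages does not hold: the path has a single stage.

Past the top there is one stop left to read, with the same three contacts to check. The ring atoms stand like this: at 99% of the stretch of the path in which the bonds change the electronic energy at B3LYP-D3(BJ)/def2-SVP in the gas phase is 28.2 kcal/mol above the complex of the two partners, with O5-C9 at 1.41 Å (bond order 0.93), C2-O6 at 1.44 Å (0.90), C2-O5 at 2.21 Å (0.05). Note that the point at 99% of that stretch is not the path's end: its energy stands 16.1 kcal/mol above the minimum at the product end of the path. The calculation gives a 12.1 kcal/mol reaction energy in electronic energy between the minima at the two ends of the path at B3LYP-D3(BJ)/def2-SVP in the gas phase.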